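Look at what sits on the reacting atoms in `O=[N+]([O-])c1ccc([Se@@:4]([CH2:3][CH3:6])=[O:2])cc1>>[CH2:6]=[CH2:3].O=[N+]([O-])c1ccc([Se:4][OH:2])cc1`. What does Se4 carry? Three groups: the oxygen O2 on a double bond, the ethyl carbon C3, and an aromatic ring with a nitro group para to selenium. Se4 is drawn as a stereocentre. Next to it, C3 is a methylene joined to the methyl carbon C6, and C6 holds H6. The step drawn here, read from left to right, is a selenoxide syn elimination.

Now walk through the bonds with me. Which hydrogen moves? H6 passes from C6 to O2: H6-C6 breaks and H6-O2 forms. What happens at Se4? C3-Se4 breaks, and the ethyl carbons part from selenium. C6-C3 rises to a double bond, and those two carbons stand as ethene, `[CH2:6]=[CH2:3]`. And the other product? In `O=[N+]([O-])c1ccc([Se:4][OH:2])cc1`, selenium is bound to the ring and to O2, the selenium-oxygen bond is drawn single, O2 carries the former H6, and Se4 has no stereo mark.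

The level is B3LYP-D3(BJ)/def2-SVP throughout, and the kind of energy is electronic; no structure was relaxed in a solvent model: each such model acts on the gas-phase geometries as they are; as its zero a barrier has the reactant at its lowest located minimum. From the gas phase to a conductor-like polarizable continuum model of toluene this step's barrier goes from 18.3 kcal/mol to 19.7 kcal/mol; that makes a shift of +1.4 kcal/mol. Taking the 134 counted steps of the class together, this change of medium moves the barrier by +1.1 kcal/mol in the median; +0.4 kcal/mol to +1.5 kcal/mol covers eight of ten steps; this step is one of the counted; it lies within that span. Should a further step of the class come up, add 1.1 kcal/mol to the value in the gas phase, and the result estimates that step's barrier in the conductor-like model of toluene; that estimate has a margin of 0.7 kcal/mol, the span's greatest distance from the median; the margin is as wide as the shift scatters in the class and says nothing of a model's accuracy; with 0.7 kcal/mol of margin on 1.1 kcal/mol, eight cases of ten share the sign of the shift, while its size runs from +0.4 kcal/mol to +1.5 kcal/mol. For the step at hand, 18.3 kcal/mol plus 1.1 kcal/mol gives 19.4 kcal/mol, while the conductor-like model of toluene gives 19.7 kcal/mol; the two lie 0.3 kcal/mol apart, inside the margin; the barrier in the gas phase, left as it is, lies 1.4 kcal/mol from the value computed in the conductor-like model of toluene. This step's gas-phase barrier is better taken from ωB97M-V/def2-TZVP, which on the same geometries gives 26.1 kcal/mol.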